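Start with what is drawn around the reacting atoms in `C[C:3](/C(N)=C\O)=[O:6].[CH4:8]>>C[C:3](/C(N)=C\O)([OH:6])[CH3:8]`. C3 is a ketone carbon: it carries a methyl group, the doubly bonded oxygen O6 and an alkenyl carbon, and it has no hydrogen of its own. That alkenyl carbon bears an amino group and is double-bonded to a second alkenyl carbon, which bears a hydroxyl group and one hydrogen. O6 has C3 as its only neighbour. The other molecule is plain methane: C8 bears four hydrogens, H8 among them. Its class: steps of two public data sets, computed anew, in which bonds between the same elements form, break and change their order in the same pattern.

Now the step itself, as the labels lay it out. Methane is split across the carbonyl group: its carbon lands on the carbonyl carbon and its hydrogen lands on the carbonyl oxygen. C3-C8 forms. O6-H8 forms. C8-H8 breaks. C3-O6 drops to a single bond. That makes two bonds formed and one broken, all in the same step, with the carbonyl bond staying in place at a lower order. At the saddle point the reacting atoms C3, C8, H8 and O6 form a ring of four atoms.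

The methyl group already on C3 is a spectator, and so are the amino group, the carbon-carbon double bond and the hydroxyl group at the far end of the chain: none of their bonds are among the changes. In the product `C[C:3]([CH3:8])([OH:6])/C(N)=C\O`, C3 is a saturated carbon bearing two methyl groups, a hydroxyl group and the alkenyl carbon. Counted from the separated molecules: electronic energies, gas phase, geometries from B3LYP-D3(BJ)/def2-SVP throughout. +1.8 kcal/mol: by so much this step's barrier moves from M06-2X/def2-TZVP, 85.8 kcal/mol, to ωB97M-V/def2-TZVP, 87.6 kcal/mol. That move has a median of +0.6 kcal/mol in its class (89 steps computed alike) and runs from -0.9 kcal/mol to +1.2 kcal/mol in eight of ten: this step lies over the upper end of that span. What to allow for on a next step of this class computed alike: 1.5 kcal/mol around the barrier at M06-2X/def2-TZVP with the class's median added, as in eight of ten or more of these steps. This step's own sum, 86.4 kcal/mol, misses its barrier at ωB97M-V/def2-TZVP by 1.2 kcal/mol: within the allowance; that allowance is the span's longer side: a step can lie beyond the nearer end of the span and within the allowance; with nothing added the two barriers lie 1.8 kcal/mol apart; this step is itself among the 89 steps counted.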